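Notes to self. Start with the reacting atoms, as drawn in `C=C/[CH:4]=[N+:2](/C)[O-:6].CS(=O)(=O)[C:5](C)=[CH2:7]>>C=C[C@H:4]1[N:2](C)[O:6][C@:5](C)(S(C)(=O)=O)[CH2:7]1`. C4 carries a vinyl group and one hydrogen, and its double bond runs to the formally positive N2, which also bears a methyl group and the formally negative O6. On the other partner, C5 bears a methyl group and a methylsulfonyl group, while C7 is a bare methylene end. The step drawn here, read from left to right, is a 1,3-dipolar cycloaddition of a nitrone to an alkene. C4-C7 forms and O6-C5 forms. C4-N2 drops to a single bond, and C7-C5 drops to a single bond too. The product has a five-membered ring made of C4, N2, O6, C5 and C7, and C5 ends up with four non-hydrogen neighbours. The transition state here is endo, with the methylsulfonyl group as the reference.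

One would expect the sulfonyl group to lower the alkene frontier orbitals. The forecaster reasoned that the nitrone would then act mainly as the electron-rich partner. The forecaster judged the methyl group on C5 to be the main drag, and it expected the quaternary center to push the barrier upward. The forecaster reasoned that trading two pi bonds for two sigma bonds would make the step strongly downhill. The quaternary center and the lost vinyl conjugation should trim that gain somewhat.

Now for actual numbers. Here the level is ωB97M-V/def2-TZVP//B3LYP-D3(BJ)/def2-SVP in the gas phase, energies are told in electronic energy and a barrier is measured from the separated molecules, save where something else is named. The calculation arrives at a 9.2 kcal/mol barrier at ωB97M-V/def2-TZVP//B3LYP-D3(BJ)/def2-SVP in the gas phase, in electronic energy, above the separated molecules. The blind forecast of 17.0 kcal/mol for the barrier in electronic energy above the separated molecules at ωB97M-V/def2-TZVP//B3LYP-D3(BJ)/def2-SVP in the gas phase turned out 7.8 kcal/mol too high.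

The zero can move. The same saddle point also carries a 19.3 kcal/mol barrier at ωB97M-V/def2-TZVP//B3LYP-D3(BJ)/def2-SVP in the gas phase, in electronic energy, above the complex of the two partners. For the gap between the two zeros, counted from the complex of the two partners the barrier in electronic energy at B3LYP-D3(BJ)/def2-SVP in the gas phase is 14.7 kcal/mol higher than counted from the separated molecules. One caution: in a basis of this size each partner borrows the other's basis functions once the two are close, which lowers the complex and the transition state by a few kcal/mol against the separated molecules (basis-set superposition).

Now keep the geometries and swap the energy method. The barrier in electronic energy above the separated molecules in the gas phase, always with the saddle point and the minima on both sides as optimised at B3LYP-D3(BJ)/def2-SVP, comes to 2.5 kcal/mol at B3LYP-D3(BJ)/def2-SVP, 6.9 kcal/mol at M06-2X/6-311+G(d,p), 10.9 kcal/mol at M06-2X/def2-TZVP and 9.2 kcal/mol at ωB97M-V/def2-TZVP. Against the geometry's own level, in electronic energy in the gas phase, the change from B3LYP-D3(BJ)/def2-SVP to M06-2X/6-311+G(d,p)//B3LYP-D3(BJ)/def2-SVP raises the barrier, counted from the separated molecules, by 4.4 kcal/mol. In electronic energy in the gas phase, the change from B3LYP-D3(BJ)/def2-SVP to M06-2X/def2-TZVP//B3LYP-D3(BJ)/def2-SVP raises the barrier, counted from the separated molecules, by 8.4 kcal/mol.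

Last, where the step leads. The path shows a -21.6 kcal/mol reaction energy at ωB97M-V/def2-TZVP//B3LYP-D3(BJ)/def2-SVP in the gas phase, in electronic energy, between the minima at the two ends of the path. Next comes a -14.4 kcal/mol reaction energy at B3LYP-D3(BJ)/def2-SVP in the gas phase, in electronic energy, between the minima at the two ends of the path. The step also has a -34.2 kcal/mol reaction energy at ωB97M-V/def2-TZVP//B3LYP-D3(BJ)/def2-SVP in the gas phase, in electronic energy, between the separate, relaxed molecules of the two sides. The blind forecast of -25.0 kcal/mol for the reaction energy in electronic energy between the separate, relaxed molecules of the two sides at ωB97M-V/def2-TZVP//B3LYP-D3(BJ)/def2-SVP in the gas phase turned out 9.2 kcal/mol too high.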